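Take the step as drawn, `COc1ccccc1[C@H:2]1[O:8][C:1](=O)[C:6]1(C)C>>COc1ccccc1[CH:2]=[C:6](C)C.O=[C:1]=[O:8]`, and start with the groups on the reacting atoms. As drawn, from left to right, this step is a loss of carbon dioxide from a beta-lactone ([2+2] cycloreversion to an alkene). What does the left side hold? You have one molecule, `COc1ccccc1[C@H:2]1[O:8][C:1](=O)[C:6]1(C)C`, and it contains a four-membered ring with one oxygen in it. Now go to the atoms of that ring. C2 carries one hydrogen and an aryl group, a benzene ring with a methoxy group on the ring carbon next to the point of attachment. The drawing also gives C2 a defined configuration. And C6? It carries two methyl groups and no hydrogen. C1 is the carbonyl carbon, with an oxygen outside the ring joined to it by a double bond. O8 is the ring oxygen, singly bonded to C1 and to C2. Every atom is drawn neutral, here and on the other side.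

What stands on the right? You now have two separate molecules. The larger one, `COc1ccccc1[CH:2]=[C:6](C)C`, is an alkene with the aryl group and the hydrogen at C2 and both methyl groups at C6, and C2 bears no mark of configuration in it. The other, `O=[C:1]=[O:8]`, is carbon dioxide, built from C1, O8 and the carbonyl oxygen. Which bonds are gone? C6-C1 breaks, and C2-O8 breaks. And what is new on the product side? Both remaining ring bonds change: C6-C2 rises to a double bond, and O8-C1 rises to a double bond.

The energies are electronic, in the gas phase; one set of geometries, optimised at B3LYP-D3(BJ)/def2-SVP, serves both levels; by reaction energy is meant the difference between the separate, relaxed molecules of the two sides. This step's reaction energy is -7.5 kcal/mol at B3LYP-D3(BJ)/def2-SVP and -6.2 kcal/mol at ωB97M-V/def2-TZVP: the reaction energy shifts by +1.3 kcal/mol. Over 172 counted steps of this class, the shift has a median of +1.2 kcal/mol, eight of ten from +0.3 kcal/mol to +1.7 kcal/mol; this step, one of those counted, lies inside that span. On a further step of the class, its reaction energy at B3LYP-D3(BJ)/def2-SVP plus 1.2 kcal/mol stands for the one at ωB97M-V/def2-TZVP, give or take 0.9 kcal/mol, that span's farthest reach from its median; that margin is on the change of level alone; the margin, 0.9 kcal/mol, is more than half of the median's 1.2 kcal/mol: the rule tells which way the reaction energy shifts rather than by how much. This step by the rule: -7.5 kcal/mol plus 1.2 kcal/mol comes to -6.3 kcal/mol; the calculation at ωB97M-V/def2-TZVP has -6.2 kcal/mol, a gap of 0.1 kcal/mol, inside the margin; taken over unchanged, the value at B3LYP-D3(BJ)/def2-SVP would lie 1.3 kcal/mol from the one at ωB97M-V/def2-TZVP.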